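Groups on the reacting atoms, to start. On the left, `FC(F)(F)[C:1]#[N+:2][O-:6]` is the nitrile oxide: C1 carries a trifluoromethyl group and is triply bonded to N2, and N2 carries O6. N2 has a formal plus charge and O6 a formal minus charge. Its partner `CN(c1ccccc1)[C:8]#[N:3]` is the nitrile: C8 is triply bonded to N3 and singly bonded to an unlabelled amine nitrogen, which carries a methyl group and a phenyl ring. On the right stands one molecule, `CN(c1ccccc1)[c:8]1[o:6][n:2][c:1](C(F)(F)F)[n:3]1`, whose central ring has five atoms: two carbons, two nitrogens and one oxygen.

The step drawn here, read from left to right, is a 1,3-dipolar cycloaddition of a nitrile oxide to a nitrile.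

Two bonds form, and both are new on the product side. C1-N3 joins the carbon of the nitrile oxide to the nitrogen of the nitrile, and O6-C8 joins the oxygen of the nitrile oxide to the carbon of the nitrile. Read around the product, the ring runs O6, N2, C1, N3, C8 and closes back on O6. No bond between labelled atoms is cut outright. C1-N2 and N3-C8, triple on the left, are ring bonds on the right. The formal charges on N2 and O6 are gone as well. The ring carbons C1 and C8 are each bonded to two ring heteroatoms: N2 and N3 for C1, N3 and O6 for C8.

Electronic energies in the gas phase are used throughout; one set of geometries, optimised at B3LYP-D3(BJ)/def2-SVP, serves both levels; a reaction energy is the difference between the separate, relaxed molecules of the two sides. The reaction energy of this step is -59.8 kcal/mol at B3LYP/def2-SVP, -64.6 kcal/mol at B3LYP-D3(BJ)/def2-SVP, a shift of -4.8 kcal/mol. In this class, with 66 steps counted, the median shift is -4.4 kcal/mol, with eight of ten between -5.0 kcal/mol and -3.7 kcal/mol; this step is among those counted and lies inside that span. Given a further step of the class, the class's rule gives its reaction energy at B3LYP-D3(BJ)/def2-SVP as the one at B3LYP/def2-SVP less 4.4 kcal/mol, give or take 0.7 kcal/mol, that span's farthest reach from its median; that margin is on the change of level alone. For this step the rule yields -59.8 kcal/mol less 4.4 kcal/mol, that is -64.2 kcal/mol; the calculation at B3LYP-D3(BJ)/def2-SVP has -64.6 kcal/mol; the difference, 0.4 kcal/mol, is inside the margin.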